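Which bonds change in the step below, and how does its barrier stand among those of its class? In `[CH:8]#[N+:3][O-:4].FC(F)(F)[CH:1]=[O:7]>>FC(F)(F)[C@@H:1]1[O:4][N:3]=[CH:8][O:7]1`, a trifluoromethyl group sits on C1, the carbonyl carbon of the aldehyde `[O:7]=[CH:1]C(F)(F)F`, beside one hydrogen, and C8 of the nitrile oxide `[CH:8]#[N+:3][O-:4]` bears a single hydrogen. The step drawn here, read from left to right, is a 1,3-dipolar cycloaddition of a nitrile oxide to a carbonyl group. In the nitrile oxide, C8 is triply bonded to N3, which bears the formal positive charge, and N3 is singly bonded to O4, which bears the formal negative charge. In the aldehyde, C1 is doubly bonded to O7. Two bonds form, C8-O7 and O4-C1, each between one end of the nitrile oxide and one end of the carbonyl group. C8-N3 drops to a double bond, and O7-C1 drops to a single bond. The formal charges on N3 and O4 are absent from the product `FC(F)(F)[C@H:1]1[O:7][CH:8]=[N:3][O:4]1`, where C1 is drawn as a stereocentre with O4 and O7 both on it. A barrier is counted from the separated molecules; no structure was relaxed in a solvent model: each such model acts on the gas-phase geometries as they are; all barriers rest on electronic energies from B3LYP-D3(BJ)/def2-SVP. For this step the calculation gives a barrier of 8.6 kcal/mol in the gas phase and of 10.4 kcal/mol in a conductor-like polarizable continuum model of acetonitrile: the change of medium shifts the barrier by +1.8 kcal/mol. Among the steps counted for the class, 72 in all, eight of ten shifts lie from +2.3 kcal/mol to +3.5 kcal/mol, around a median of +2.8 kcal/mol; this step is one of the counted; it lies below that span. Turning to a further step of this class, the barrier in the conductor-like model of acetonitrile is estimated as the one in the gas phase plus 2.8 kcal/mol; that estimate has a margin of 0.7 kcal/mol, the span's greatest distance from the median; no error of a continuum model is in that margin, only the spread of the shift. For the step at hand, 8.6 kcal/mol plus 2.8 kcal/mol gives 11.4 kcal/mol, beside 10.4 kcal/mol computed in the conductor-like model of acetonitrile; the gap, 1.0 kcal/mol, lies outside the margin; had nothing been added, 1.8 kcal/mol would lie between the two.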